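The bonds to be made and broken carry their atom labels in the reaction `CO[B:7](OC)[CH2:8]/[CH:9]=[CH:3]/C.FC[CH:2]=[O:5]>>CO[B:7](OC)[O:5][C@H:2](CF)[C@@H:3](C)[CH:9]=[CH2:8]`. As drawn, from left to right, this step is an allylboration of an aldehyde. The boron partner, `CO[B:7](OC)[CH2:8]/[CH:9]=[CH:3]/C`, has a three-coordinate boron, B7, that carries two methoxy groups and the methylene carbon C8. C8 is joined to C9, and C9 is joined by a double bond to C3, which bears a methyl group and one hydrogen. That double bond is drawn trans, with C8 and the methyl group on opposite sides. The aldehyde, `FC[CH:2]=[O:5]`, has its carbonyl group at C2 and O5, and C2 bears one hydrogen and a fluoromethyl group. Two bonds form: C3-C2 joins the methyl-bearing alkene carbon to the carbonyl carbon, and B7-O5 joins boron to the carbonyl oxygen. One bond breaks: C8-B7. O5-C2 drops to a single bond, C3-C9 drops to a single bond, and C9-C8 rises to a double bond. The six reacting atoms are B7, C8, C9, C3, C2 and O5, and at the saddle point they form a ring with the shape of a chair. In the product, `CO[B:7](OC)[O:5][C@H:2](CF)[C@@H:3](C)[CH:9]=[CH2:8]`, B7 bears O5 and the two methoxy groups. C2 now bears O5, C3, the hydrogen and the fluoromethyl group. C3 bears C2, the methyl group, a hydrogen and a vinyl group made of C9 and C8, with C8 as its methylene end. C2 and C3 are both stereocentres as drawn. Counted from the complex of the two partners: electronic energies, gas phase, geometries from B3LYP-D3(BJ)/def2-SVP throughout. Counted from the separated molecules this step's barrier at B3LYP-D3(BJ)/def2-SVP is negative, -1.7 kcal/mol: the two first bind to a complex 10.8 kcal/mol below them, and the saddle point still lies below where they started; so the barriers here count from that complex. One caution: in a basis of this size each partner borrows the other's basis functions once the two are close, which lowers the complex and the transition state by a few kcal/mol against the separated molecules (basis-set superposition). This step's barrier reads 9.1 kcal/mol at B3LYP-D3(BJ)/def2-SVP and 12.5 kcal/mol at B3LYP-D3(BJ)/def2-TZVP, a move by +3.4 kcal/mol. For that change the class's median is +3.2 kcal/mol over 112 steps computed alike; eight of ten lie between +2.5 kcal/mol and +3.6 kcal/mol; this step lies inside that span. In eight of ten or more of these steps the class's median, added to the barrier at B3LYP-D3(BJ)/def2-SVP, gave the barrier at B3LYP-D3(BJ)/def2-TZVP to within 0.7 kcal/mol: on a next step of the class computed alike allow for that much. This step's own sum, 12.3 kcal/mol, misses its barrier at B3LYP-D3(BJ)/def2-TZVP by 0.2 kcal/mol: within the allowance; without the median added the miss is 3.4 kcal/mol; this step is one of the 112 steps counted.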